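The question is how high the barrier of the step `C[S:3]Cc1cccc(F)c1.C[CH2:2][Br:8]>>C[S@@+:3](Cc1cccc(F)c1)[CH2:2]C.[Br-:8]` stands, how long the two changing bonds are at the transition state, and where on the path that transition state lies.

The forecaster could see the structures, the two bonds that change, the level and the medium, and it could see no number of the calculation. The step drawn here, read from left to right, is a bimolecular alkylation of a sulfide by an alkyl halide to a sulfonium salt. Partner A is `C[S:3]Cc1cccc(F)c1`, which bears S3, and partner B is `C[CH2:2][Br:8]`, which bears C2 and Br8. In partner A, S3 carries a methyl group and a benzyl group, and the ring of that benzyl group bears a fluorine atom meta to the methylene link. In partner B, C2 is a methylene carbon that carries a methyl group and Br8. S3-C2 forms and C2-Br8 breaks. The products are a sulfonium cation and a bromide ion.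

From these structures the forecaster reasoned that S3 would be a soft and moderately good nucleophile. It thought that the fluorine on the ring would weaken that nucleophile a little through the benzyl linkage. The forecaster judged that primary C2 would be only mildly hindered toward backside approach. Bromide should be a good leaving group. The forecaster expected the barrier to stand a bit above that of an unhindered methyl electrophile because of the extra methyl group on C2. At the transition state both changing bonds should be stretched, S3-C2 from its length in the product and C2-Br8 from its length in the reactant. The forecaster concluded that the transition state would be central because both bonds should be elongated by comparable fractions.

Now the answer, beginning with the bond that has to go. The path starts with a C2-Br8 distance of 2.00 Å at the reactant end of the path and reaches a C2-Br8 distance of 2.57 Å at the transition state. The forecast of 2.42 Å for C2-Br8 came out 0.15 Å too short, which counts as a hit. On the forming side, the path ends with an S3-C2 distance of 1.83 Å at the product end of the path, and the optimised transition state has an S3-C2 distance of 2.51 Å at the transition state. The forecast of 2.45 Å for S3-C2 came out 0.06 Å too short, which counts as a hit. Across these two bonds the calculation finds an angle S3-C2-Br8 of 160° at the transition state. Along the path the bonds change in one stage.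

How far have the two bonds come? In what comes now, by bond order is meant the Wiberg bond order in the IAO basis, by charge the IAO charge, at B3LYP-D3(BJ)/ma-def2-SVP (with p functions on hydrogen). The structure at the top of the path has S3-C2 with a bond order of 0.37 at the transition state and C2-Br8 with a bond order of 0.43. S3-C2 stands at 39% of its change in bond order, and C2-Br8 stands at 55% of its change in bond order. On average the two forming and breaking bonds stand at 47% of their change in bond order. As for where the transition state stands on the path, the blind forecast that the transition state would be central holds: the transition state is central.

Next come the charges on the atoms at the two bonds. The leaving atom starts as Br8 with a charge of -0.16 e at the reactant end of the path and appears as Br8 with a charge of -0.66 e at the transition state. For the attacking atom, the same two points give S3 with a charge of 0.04 e at the reactant end of the path and S3 with a charge of 0.26 e at the transition state. Between the two molecules, partner A has given up 0.30 e of charge at the transition state, and partner B has taken up 0.30 e of charge at the transition state.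

Which pairing of frontier orbitals has the narrower gap? The gap from the HOMO of partner A to the LUMO of partner B at B3LYP-D3(BJ)/ma-def2-SVP (with p functions on hydrogen), 5.8 eV, is smaller than the gap from the HOMO of partner B to the LUMO of partner A at B3LYP-D3(BJ)/ma-def2-SVP (with p functions on hydrogen), 6.8 eV.

What remains is the energy of the step. Here energies are given in electronic energy at ωB97M-V/def2-TZVP//B3LYP-D3(BJ)/ma-def2-SVP (with p functions on hydrogen) in a conductor-like polarizable continuum model of acetonitrile, unless something else is named, and a barrier is counted from the complex of the two partners; the geometries were optimised in that medium too. The two ends of the path are joined by a -10.5 kcal/mol reaction energy in electronic energy between the minima at the two ends of the path at ωB97M-V/def2-TZVP//B3LYP-D3(BJ)/ma-def2-SVP (with p functions on hydrogen) in a conductor-like polarizable continuum model of acetonitrile. The climb to the transition state comes out as a 21.1 kcal/mol barrier in electronic energy above the complex of the two partners at ωB97M-V/def2-TZVP//B3LYP-D3(BJ)/ma-def2-SVP (with p functions on hydrogen) in a conductor-like polarizable continuum model of acetonitrile. The blind forecast of 22.0 kcal/mol for the barrier in electronic energy above the complex of the two partners at ωB97M-V/def2-TZVP//B3LYP-D3(BJ)/ma-def2-SVP (with p functions on hydrogen) in a conductor-like polarizable continuum model of acetonitrile came out 0.9 kcal/mol too high, which counts as a hit.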